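In `COc1ccc([CH:5]=[N+:7]=[N-:3])cc1.Br[C:1]#[CH:8]>>COc1ccc([C@@H:5]2[N:7]=[N:3][CH:8]=[C:1]2Br)cc1`, C5-C1 forms and N3-C8 forms, and these are the two new bonds of the step. No bond is lost entirely. C5-N7 drops to a single bond. C1-C8 drops to a double bond. N7-N3 is drawn as a double bond on both sides of the arrow.

The partner `COc1ccc([CH:5]=[N+:7]=[N-:3])cc1` is a diazo compound: C5 carries a hydrogen and an aryl ring, and that ring bears a methoxy group opposite the point of attachment. N7 bears the formal positive charge and N3 the formal negative one. The partner `[CH:8]#[C:1]Br` is bromoacetylene, with bromine on C1 and hydrogen on C8. The methoxy group and the aryl ring hold no bond that changes.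

C5 and N3 are the two ends of the three-atom chain of the diazo group, and each takes one carbon of the triple bond: C5 joins C1, which bears the bromine, and N3 joins C8, which bears the hydrogen. The product `COc1ccc([C@@H:5]2[N:7]=[N:3][CH:8]=[C:1]2Br)cc1` holds a ring of five atoms, in the order C5, N7, N3, C8, C1. Its bromine stands on the ring carbon next to C5, and C5 keeps its hydrogen and its aryl ring and is now a stereocentre. The drawn product carries no formal charge. No atom leaves, and the product holds every atom of the two partners.

The calculation treats this change as one step with one saddle point, and there the reacting atoms form a ring of five atoms. How high does that saddle point stand?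

Energies are electronic, at B3LYP-D3(BJ)/def2-SVP; the barrier is counted from the complex of the two partners; each number in a solvent rests on single points at the gas-phase geometries and is set against the gas phase; 0.5 kcal/mol or less counts as about the same. The calculation gives a barrier of 15.9 kcal/mol in the gas phase for this step. For acetonitrile, the conductor-like model lowers the barrier by 0.1 kcal/mol; SMD lowers it by 0.8 kcal/mol: the first counts as about the same as in the gas phase. For toluene, the conductor-like model leaves the barrier unchanged to the tenth of a kcal/mol; SMD lowers it by 0.5 kcal/mol: both count as about the same as in the gas phase. Between the two solvents in the conductor-like model the barrier differs by 0.1 kcal/mol, which counts as about the same. By charge is meant the IAO charge. The labelled atoms are the diazo carbon C5, the diazo nitrogens N7 and N3, and the alkyne carbons C1 and C8, and at them C5-C1 forms, N3-C8 forms, C5-N7 drops to a single bond and C1-C8 drops to a double bond. Signs aside, the labelled atoms bear 0.20 e less charge at the transition state than at the reactant end of the path. Of every 100 steps computed alike whose labelled atoms bear over 0.10 e less charge, signs aside, at the transition state, acetonitrile in the conductor-like model lowers the barrier in 31, leaves it about the same in 35 and raises it in 34: this step is one of the 35 with about the same barrier; in SMD acetonitrile lowers this step's barrier.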